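`c1ccc(-[c:7]2[n:4][cH:2][cH:10][n:3][n:8]2)cc1.CS[CH:6]=[CH2:5]`

Which bonds change when this azine meets this alkene, and what barrier does the step carry? A phenyl group sits on C7 of the azine `c1ccc(-[c:7]2[n:4][cH:2][cH:10][n:3][n:8]2)cc1`, and C7 stands between the ring nitrogens N4 and N8. Opposite C7 in the ring lies C10, which bears one hydrogen and has N3 on one side and C2 on the other. C2 also bears one hydrogen and links C10 to N4, while N3 is bonded to N8. In the alkene `CS[CH:6]=[CH2:5]`, a methylthio group and one hydrogen sit on C6, and C5 is the methylene end. The whole reaction as drawn is `c1ccc(-[c:7]2[n:4][cH:2][cH:10][n:3][n:8]2)cc1.CS[CH:6]=[CH2:5]>>CS[C@H:6]1[C@@H:10]2[CH:2]=[N:4][C@@:7](c3ccccc3)([N:8]=[N:3]2)[CH2:5]1`. As drawn, from left to right, this step is a Diels-Alder reaction of an azine with an alkene.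

The alkene adds across the ring at C7 and C10. Two bonds form: C7-C5 is a new bond between the carbon with the phenyl group and the methylene end, and C10-C6 is a new bond between the ring carbon with its hydrogen and the carbon with the methylthio group. Nothing leaves, and the product holds every atom of both molecules. In the alkene unit, C5-C6 drops to a single bond. In the former azine ring, C7-N8, C7-N4, N3-C10 and C2-C10 each drop to a single bond, N8-N3 rises to a double bond, and N4-C2 rises to a double bond. The product `CS[C@@H:6]1[CH2:5][C@@:7]2(c3ccccc3)[N:4]=[CH:2][C@@H:10]1[N:3]=[N:8]2` is a bicycle with C7 and C10 as bridgeheads, linked by three bridges of two atoms each: N8 and N3, N4 and C2, C5 and C6. C7 now bears the phenyl group, N4, N8 and C5, and C10 bears one hydrogen, C2, N3 and C6.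

Counted from the separated molecules: electronic energies, gas phase, geometries from B3LYP-D3(BJ)/def2-SVP throughout. This step's barrier reads 18.8 kcal/mol at B3LYP-D3(BJ)/def2-SVP and 22.9 kcal/mol at B3LYP-D3(BJ)/def2-TZVP, a move by +4.1 kcal/mol. Eight of ten of the 221 steps of its class computed alike show a move between +3.6 kcal/mol and +5.5 kcal/mol, with a median of +4.3 kcal/mol: this step lies inside that span. A next step of this class computed alike: its barrier at B3LYP-D3(BJ)/def2-SVP plus the class's median, give or take 1.2 kcal/mol, is what to expect at B3LYP-D3(BJ)/def2-TZVP: it held in eight of ten or more of these steps. On this step itself 18.8 kcal/mol with the median added gives 23.1 kcal/mol, 0.2 kcal/mol from the 22.9 kcal/mol at B3LYP-D3(BJ)/def2-TZVP: within that allowance.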